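`C[C:10]([CH3:6])=[CH:3][C-:7](C)[N+:2]#[C:5]c1cccnc1`

Question: which bonds of this vinyl nitrile ylide are made and which are lost in the step below?

Answer: C5 carries a pyridine ring, C7 carries a methyl group, and C10 carries two methyl groups, one of them C6 with H6 on it, in the reaction `C[C:10]([CH3:6])=[CH:3][C-:7](C)[N+:2]#[C:5]c1cccnc1>>C[C:10](=[CH2:6])/[CH:3]=[C:7](C)\[N:2]=[CH:5]\c1cccnc1`. As drawn, from left to right, this step is a [1,6] shift of hydrogen from a methyl group, cis to the dipole on the far carbon of the vinyl group, to the nitrile carbon of a C-vinyl nitrile ylide, giving a 2-azatriene. The reactant is a single molecule with two formal charges, plus on N2 and minus on C7, and it has a nitrogen-carbon triple bond next to the pyridine ring. The product is a single uncharged molecule, an open chain of three double bonds running from C6 to C5, with N2 as a member of the chain. The new bond on the product side is H6-C5, and the bond that is gone is H6-C6. C6-C10 rises to a double bond. C3-C7 rises to a double bond. C10-C3 drops to a single bond. The nitrogen-carbon triple bond of the reactant is a double bond in the product, an imine linkage with H6 and the pyridine ring on its carbon. C6 is now a methylene end. As drawn, C10 and N2 stand cis on the C3-C7 double bond, and C7 and the pyridine ring stand trans across the imine double bond.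

The level is B3LYP-D3(BJ)/def2-SVP in the gas phase, for geometries and harmonic frequencies too; for both reaction energies the reactant side's energy is taken off the product side's: a difference between the reactant and the product, each at its lowest located minimum; in this class one molecule becomes another; the free energies refer to 298.15 K and to ideal gases at 1 atm each; by the entropy term is meant minus the temperature times the step's change of entropy: plus where entropy falls, minus where it rises. The correction of this step is +2.9 kcal/mol: its reaction energy is -25.2 kcal/mol in electronic energy and -22.3 kcal/mol in free energy. This correction is made of +0.8 kcal/mol in zero-point energy and thermal enthalpy and +2.1 kcal/mol in the entropy term. Whatever the class, over 17,607 computed steps in which one molecule becomes another, the largest with 26 non-hydrogen atoms, the median of the corrections is +0.1 kcal/mol and four in five fall between -1.6 kcal/mol and +3.1 kcal/mol; for a step whose class is not counted, that gives the rule by the count of molecules: the electronic reaction energy as it stands, margin 3.0 kcal/mol. Among 166 counted steps of this class the median correction is +2.2 kcal/mol; +1.3 kcal/mol to +3.2 kcal/mol holds four in five; this step lies inside that range. With the class known, add 2.2 kcal/mol to a further step's electronic reaction energy to get the one in free energy, with a margin of 1.0 kcal/mol, and at least four in five of the counted corrections lie that near the median; the two margins come from how far the corrections scatter; the error of the level itself is in neither. Here the rule by the count of molecules leaves -25.2 kcal/mol as it stands, and the calculation gives -22.3 kcal/mol: a gap of 2.9 kcal/mol, inside that rule's margin of 3.0 kcal/mol. With the class's median instead, -25.2 kcal/mol plus 2.2 kcal/mol makes -23.0 kcal/mol, 0.7 kcal/mol away from the computed -22.3 kcal/mol, inside the class's margin of 1.0 kcal/mol; the nearer estimate is the class's.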